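Which of the two ways of joining `CC(=O)C=C=O` and `C#CCF` has the lower barrier, and how do their transition states differ?

With labels, the first molecule reads `C[C:4](=[O:9])[CH:3]=[C:1]=[O:8]`. C4 carries a methyl group and the acyl oxygen O9, C3 bears one hydrogen, and C1 is the ketene carbon, double-bonded to C3 and to O8. With labels, the second reads `FC[C:2]#[CH:10]`. Its two alkyne carbons are distinct: C2 carries the fluoromethyl group and C10 carries a hydrogen.

Both paths join the two ends of the chain, O9 and C1, to the two alkyne carbons. The substituted carbon at acyl oxygen path is `C[C:4](=[O:9])[CH:3]=[C:1]=[O:8].FC[C:2]#[CH:10]>>C[c:4]1[o:9][c:2](CF)[cH:10][c:1](=[O:8])[cH:3]1`: O9-C2 forms and C1-C10 forms, giving `Cc1cc(=O)cc(CF)o1`. The substituted carbon at ketene carbon path is `C[C:4](=[O:9])[CH:3]=[C:1]=[O:8].FC[C:2]#[CH:10]>>C[c:4]1[o:9][cH:10][c:2](CF)[c:1](=[O:8])[cH:3]1`: O9-C10 forms and C1-C2 forms, giving `Cc1cc(=O)c(CF)co1`. Each product holds a six-membered ring.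

The forecaster reasoned that C1 would be the electrophilic end of the chain. The forecaster argued that the terminal carbon C10 should carry the larger coefficient in the filled orbital of the alkyne and should also be the easier end to approach. The forecaster expected that C10 would pair with C1, leaving C2 to bond to O9. The forecaster judged that the fluoromethyl group would shrink this electronic preference but would leave it pointing the same way. The forecaster expected that the path with the substituted carbon at the acyl oxygen would have the lower barrier. The forecaster guessed a figure for the gap between the two barriers.

Energies are given in electronic energy at ωB97M-V/def2-TZVP//B3LYP-D3(BJ)/def2-SVP in the gas phase, unless something else is named, and a barrier is counted from the separated molecules. On the order of the two barriers, the blind forecast that the substituted carbon at acyl oxygen path would have the lower barrier holds: the barrier in electronic energy above the separated molecules at ωB97M-V/def2-TZVP//B3LYP-D3(BJ)/def2-SVP in the gas phase on the substituted carbon at ketene carbon path, 22.2 kcal/mol, is higher than that on the substituted carbon at acyl oxygen path, 20.6 kcal/mol. The blind forecast of 2.5 kcal/mol for the gap by which the substituted carbon at acyl oxygen path would lie below the other, both barriers taken in electronic energy above the separated molecules at ωB97M-V/def2-TZVP//B3LYP-D3(BJ)/def2-SVP in the gas phase, came out 0.9 kcal/mol too large, which counts as a hit.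

The next question is how far each forming bond has come at the two saddle points. By bond order is meant the Wiberg bond order in the IAO basis, at B3LYP-D3(BJ)/def2-SVP. O9-C2 has made 16% of its change in bond order at the transition state of the substituted carbon at acyl oxygen path, while C1-C10 has made 32% of its change in bond order. On average the two forming bonds stand at 24% of their change in bond order. On the other path, O9-C10 has made 21% of its change in bond order at the transition state of the substituted carbon at ketene carbon path, and C1-C2 has made 29% of its change in bond order. On average the two forming bonds stand at 25% of their change in bond order. As for the position on the path, the transition state is early in both paths.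

In the calculation, the substituted carbon at acyl oxygen path is favoured over the substituted carbon at ketene carbon path, of the paths computed, and the barrier in electronic energy above the separated molecules at ωB97M-V/def2-TZVP//B3LYP-D3(BJ)/def2-SVP in the gas phase of the substituted carbon at acyl oxygen path lies 1.6 kcal/mol below that of the substituted carbon at ketene carbon path.

What sets the two saddle points apart? On overall progress, the mean share of their change in bond order that the two forming bonds have made at the transition state of the substituted carbon at ketene carbon path, 25%, and that at the transition state of the substituted carbon at acyl oxygen path, 24%, are about the same. The balance between the two forming bonds comes next: the synchronicity at the transition state of the substituted carbon at acyl oxygen path, 0.65, is smaller than that at the transition state of the substituted carbon at ketene carbon path, 0.85. At the transition state of the substituted carbon at acyl oxygen path, C1-C10 is further along than O9-C2.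

Two comparisons remain. For the two sides of each reaction, the reaction energy in electronic energy between the separate, relaxed molecules of the two sides at ωB97M-V/def2-TZVP//B3LYP-D3(BJ)/def2-SVP in the gas phase on the substituted carbon at acyl oxygen path, -59.1 kcal/mol, is higher than that on the substituted carbon at ketene carbon path, -60.4 kcal/mol. The second pair of barriers completes the answer: the barrier in electronic energy above the separated molecules at B3LYP-D3(BJ)/def2-SVP in the gas phase on the substituted carbon at acyl oxygen path, 12.2 kcal/mol, is lower than that on the substituted carbon at ketene carbon path, 13.9 kcal/mol.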